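Come to the board and read this reaction with me: `O[CH:8]=[O:7].C[C:4](C)=[C:6](C)C>>C[C:4]1(C)[C@H:8](O)[O:7][C:6]1(C)C`. The forecaster's first thought on seeing it was that a thermal closure of two pi bonds across four centres should be symmetry-forbidden, and that the barrier should therefore stand above that of an allowed cycloaddition.

Before you follow that thought further, who are the players? Partner A is `C[C:4](C)=[C:6](C)C`, which bears C4 and C6, and partner B is `[O:7]=[CH:8]O`, which bears O7 and C8. In partner A, C4 and C6 are joined by a double bond, and each of them carries two methyl groups. In partner B, C8 carries a hydroxyl group and a double bond to O7. What must happen to these atoms? C4-C8 forms, C6-O7 forms, C6-C4 drops to a single bond and C8-O7 drops to a single bond. The product holds a four-membered ring of C4, C8, O7 and C6.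

Now back to the forecaster's reasoning. The forecaster reasoned that four methyl groups would make partner A electron-rich and nucleophilic. It reasoned that C8 would be the electrophilic site, with two oxygens attached to it. The forecaster argued that C4 would attack C8 first, that positive character would build on C6 and that negative character would gather on O7. The forecaster expected C6-O7 to close later, as the carbon-oxygen pi bond finished breaking. C4-C8 should therefore be fairly short at the transition state, and C6-O7 should stay considerably longer. The forecaster concluded that a transition state with one bond largely made and the other still long would be central. The forecaster judged that a forbidden and asynchronous closure would need a barrier to match.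

Now take the calculation one item at a time. What sort of saddle point do you have? The optimised structure has a single imaginary frequency of 843i cm-1, and the path runs in one stage.

Start with the new bond at C8. The calculation shows C4-C8 measuring 1.80 Å at the transition state. The forecast of 2.05 Å for C4-C8 came out 0.25 Å too long.

Turn to the new bond at O7. Here the saddle point has C6-O7 measuring 2.16 Å. The forecast of 2.45 Å for C6-O7 came out 0.29 Å too long.

For reference, the path ends with C4-C8 measuring 1.56 Å at the product end of the path and C6-O7 measuring 1.46 Å.

Next come bond orders and charges, and for both, the charges are IAO charges and the bond orders are of Wiberg's kind, in the IAO basis, at B3LYP-D3(BJ)/def2-SVP. How far have the bonds come? The new bonds stand at a bond order of 0.57 for C4-C8 at the transition state and a bond order of 0.26 for C6-O7. The two bonds drawn double in the partners stand at a bond order of 1.17 for C6-C4 and a bond order of 1.25 for C8-O7. C4-C8 has made 61% of its change in bond order, and C6-O7 has made 28% of its change in bond order. The two forming bonds have made 45% of their change in bond order on average, and the calculation adds a synchronicity of 0.64 at the transition state. The blind forecast that the transition state would be central holds: this is a central transition state.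

What does the motion across the saddle look like? C4-C8 makes up 61% of the stretching of the two forming bonds in the imaginary mode, and C6-O7 makes up 39% of the stretching of the two forming bonds in the imaginary mode.

Where does the charge go? Partner A has given up 0.34 e of charge at the transition state, and partner B has taken up 0.34 e of charge at the transition state.

What does all this cost? Here is the convention for the energies: unless something else is named, an energy here is an electronic energy at ωB97M-V/def2-TZVP on geometries from B3LYP-D3(BJ)/def2-SVP in the gas phase, and a barrier is counted from the complex of the two partners. Start with the price of bending each partner into its shape at the saddle point. The electronic distortion energy of partner A at B3LYP-D3(BJ)/def2-SVP in the gas phase, 15.8 kcal/mol, is smaller than that of partner B, 27.1 kcal/mol. Between the bent partners the calculation has an electronic interaction energy of 4.1 kcal/mol between the two distorted partners at the transition state at B3LYP-D3(BJ)/def2-SVP in the gas phase. The 15.8 kcal/mol of electronic energy to distort partner A, the 27.1 kcal/mol of electronic energy to distort partner B and the electronic interaction energy of 4.1 kcal/mol between them add up to the barrier of 47.0 kcal/mol in electronic energy above the separated molecules at B3LYP-D3(BJ)/def2-SVP in the gas phase.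

What about the step as a whole? It carries a 4.2 kcal/mol reaction energy in electronic energy between the minima at the two ends of the path at ωB97M-V/def2-TZVP//B3LYP-D3(BJ)/def2-SVP in the gas phase.

And how high is the pass? The computed answer is a 52.2 kcal/mol barrier in electronic energy above the complex of the two partners at ωB97M-V/def2-TZVP//B3LYP-D3(BJ)/def2-SVP in the gas phase. The blind forecast of 42.0 kcal/mol for the barrier in electronic energy above the complex of the two partners at ωB97M-V/def2-TZVP//B3LYP-D3(BJ)/def2-SVP in the gas phase came out 10.2 kcal/mol too low.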